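`C[Si](C)(C)C[C@@:3]1(C)[CH2:5][CH:1]=[N:6]1>>C[Si](C)(C)C/[C:3](C)=[N:6]/[CH:1]=[CH2:5]`

`C[C@@:3]1(c2ccncc2)[CH2:5][CH:1]=[N:6]1>>C/[C:3](c1ccncc1)=[N:6]\[CH:1]=[CH2:5]`

As drawn, from left to right, either reaction is a four-electron ring opening of a 1-azetine.

Both the (trimethylsilyl)methyl member and the 4-pyridyl member start from a four-membered ring of three carbon atoms and one nitrogen atom, with one carbon-nitrogen double bond inside the ring. The ring runs through C3, C5, C1 and N6: C3 is bonded to C5 and N6 and carries a methyl group, C5 is a methylene, and C1 carries one hydrogen and is double-bonded to N6. In both reactions C5-C3 breaks, and no new bond between atoms forms. C5-C1 rises to a double bond, N6-C3 rises to a double bond, and C1-N6 drops to a single bond. The one group that is changed stands on C3, an atom of the breaking bond. In the (trimethylsilyl)methyl member, a methylene carbon joins C3 to a silicon atom with three methyl groups. In the 4-pyridyl member, C3 bears a pyridine ring through the ring carbon opposite the ring nitrogen. Each product is an open chain: a vinyl group, ending in C5, sits on N6, and the imine carbon C3 keeps its methyl group and the member's own group.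

Either member's barrier starts from the reactant at its lowest located minimum; the level B3LYP-D3(BJ)/def2-SVP and the gas phase apply to every barrier here; gaps of 1.0 kcal/mol or less are left uncalled; both kinds of energy are computed on one set of geometries, optimised at B3LYP-D3(BJ)/def2-SVP, with the harmonic frequencies from there; a free energy here means 298.15 K and an ideal gas at 1 atm for every molecule.

For the (trimethylsilyl)methyl member the barrier in electronic energy is 30.1 kcal/mol, for the 4-pyridyl member it is 31.6 kcal/mol, a gap of 1.5 kcal/mol with the (trimethylsilyl)methyl member as the lower.

In free energy, the (trimethylsilyl)methyl member has a barrier of 28.5 kcal/mol and the 4-pyridyl member one of 30.3 kcal/mol; the (trimethylsilyl)methyl member's is the lower by 1.8 kcal/mol.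

Going from electronic energy to free energy, the barrier of the (trimethylsilyl)methyl member moves by -1.6 kcal/mol, that of the 4-pyridyl member by -1.3 kcal/mol; the gap, the 4-pyridyl member's barrier less the (trimethylsilyl)methyl member's, goes from +1.5 kcal/mol to +1.8 kcal/mol: a move of 0.3 kcal/mol.

Among 399 counted pairs that 336 reactions of the class form, 1.6 kcal/mol is the median size of a barrier's move and 0.3 kcal/mol that of a gap's; eight of ten gaps move by 0.7 kcal/mol or less; the order that is called in electronic energy, in 266 pairs, stands in free energy in 251, is turned round in none and is too close to call in 15; this pair is among those counted.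

For a further pair of this class, the gap in electronic energy carries over to free energy as it is, within 0.7 kcal/mol in eight cases of ten; the barriers themselves move at least twice as far: 1.6 kcal/mol in the median against 0.3 kcal/mol; the 0.7 kcal/mol comes from the spread of the gaps' moves and says nothing of the error of the harmonic treatment.

With 0.3 kcal/mol, the move of this pair's gap lies within the allowance of 0.7 kcal/mol; the (trimethylsilyl)methyl member has the lower barrier in electronic energy and in free energy alike: the order holds.

How often such an estimate holds was counted on some computed cases of the class; for further cases it may hold less often.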